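How do I read this step, `CC(C)O[CH:8]=[CH2:4].C[C:2](=[O:3])[O:1][OH:10]>>CC(C)O[C@H:8]1[CH2:4][O:10]1.C[C:2]([OH:3])=[O:1]`, where C4-O10, C8-O10 and H10-O3 have to be made and O10-H10 and O10-O1 have to be broken, and how high is its barrier?

The step drawn here, read from left to right, is an epoxidation of an alkene by a peracid (the Prilezhaev reaction).

Take the two molecules one at a time. The alkene is the vinyl ether `C=COC(C)C`, with the labels `CC(C)O[CH:8]=[CH2:4]`. Its double bond joins C4 and C8. C4 is the methylene end and bears two hydrogens. C8 bears one hydrogen and the ether oxygen, and that oxygen carries an isopropyl group.

The oxidant is peracetic acid `CC(=O)OO`, with the labels `C[C:2](=[O:3])[O:1][OH:10]`. C2 bears a methyl group, the double-bonded O3 and the single-bonded O1. O1 is joined to O10, and O10 bears H10.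

Now the changes, starting on the peracid side. The O10-O1 bond breaks, and O1-C2 rises to a double bond. The O10-H10 bond breaks and the H10-O3 bond forms, and C2-O3 drops to a single bond. On the alkene side, C4-O10 and C8-O10 form, and C4-C8 drops to a single bond.

What is new in the epoxide `CC(C)O[C@H:8]1[CH2:4][O:10]1` is a three-membered ring of C4, C8 and O10: C8 now bears the ring oxygen, the isopropoxy oxygen and one hydrogen, and C4 bears the ring oxygen and two hydrogens. The other product, acetic acid `C[C:2](=[O:1])[OH:3]`, carries the former H10 on O3.

In this class two molecules meet at the saddle point; level, geometries and harmonic frequencies: B3LYP-D3(BJ)/def2-SVP; ideal gases, 298.15 K, 1 atm each; barriers count from the separated molecules. A Gibbs free energy of activation adds to the electronic barrier the changes in zero-point energy, thermal enthalpy and, times minus the temperature, entropy. The barrier goes from 9.2 kcal/mol in electronic energy to 19.7 kcal/mol in free energy: by +10.5 kcal/mol. Two molecules become one unit at the saddle point, so free motion turns into vibration: the entropy term alone comes to +10.5 kcal/mol. Four in five of 177 counted reactions of the class show a correction from +10.2 kcal/mol to +11.8 kcal/mol, median +10.8 kcal/mol; here it lies inside that range. What to try on a further reaction of the class: add 10.8 kcal/mol, allow a margin of 1.0 kcal/mol; at least four cases in five stayed inside that. This reaction's own sum, 20.0 kcal/mol, misses the computed 19.7 kcal/mol by 0.3 kcal/mol: inside the margin.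

How often such an estimate holds was counted on some computed cases of the class; for further cases it may hold less often.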